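`Cl[C:7]([CH:2]=[CH2:6])=[CH2:9].C[N:5]=[O:3]`

Two bonds have to be made here: C9-N5 forms and C6-O3 forms. Nothing is cut outright. The changes sit in the multiple bonds: C9-C7 drops to a single bond, C2-C6 drops to a single bond, N5-O3 drops to a single bond, and C7-C2 rises to a double bond. The whole step reads `Cl[C:7]([CH:2]=[CH2:6])=[CH2:9].C[N:5]=[O:3]>>C[N:5]1[CH2:9][C:7](Cl)=[CH:2][CH2:6][O:3]1`.

The four-carbon partner is `[CH2:6]=[CH:2][C:7](=[CH2:9])Cl`. Its chlorine sits on C7, an inner carbon, and the two methylene ends are C9 and C6. The other partner is `C[N:5]=[O:3]`, with a methyl group on N5 and nothing on O3 beyond the nitrogen. In this pairing the nitrogen goes to C9, the methylene end next to the carbon that bears chlorine, and the oxygen goes to C6. The product `C[N:5]1[CH2:9][C:7](Cl)=[CH:2][CH2:6][O:3]1` is a six-membered ring that holds nitrogen and oxygen side by side, with the chlorine still on C7 at the remaining double bond.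

At the saddle point the reacting atoms form a ring of six atoms, and the approach is endo. The geometries, those of the saddle point and of the minima on both sides, were optimised at B3LYP-D3(BJ)/def2-SVP in the gas phase. Every other level is a single point on those geometries.

For somebody who wants to use such a result, the open questions are practical ones. How high is the barrier at the level of the geometries? What does the number become when the same structures are evaluated at another level? How far apart do the answers lie for this one saddle point?

A word on bookkeeping comes before any energy: energies are given in electronic energy at B3LYP-D3(BJ)/def2-SVP in the gas phase, unless something else is named, and a barrier is counted from the separated molecules.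

The shifts come before the barriers themselves. Within the geometry's own level, the dispersion correction can be taken out, and at B3LYP-D3(BJ)/def2-SVP, in electronic energy, the D3(BJ) dispersion term lowers the barrier, counted from the separated molecules, by 6.3 kcal/mol. Next comes a change of both method and basis set: going from B3LYP-D3(BJ)/def2-SVP to ωB97X-D/def2-TZVP//B3LYP-D3(BJ)/def2-SVP, in electronic energy in the gas phase, raises the barrier, counted from the separated molecules, by 9.0 kcal/mol. For the remaining level, going from B3LYP-D3(BJ)/def2-SVP to ωB97M-V/def2-TZVP//B3LYP-D3(BJ)/def2-SVP, in electronic energy in the gas phase, raises the barrier, counted from the separated molecules, by 9.7 kcal/mol.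

Now the barriers. At the starting point the calculation finds a barrier of 2.7 kcal/mol in electronic energy above the separated molecules at B3LYP-D3(BJ)/def2-SVP in the gas phase. With the dispersion term left out, the same structures give a barrier of 9.0 kcal/mol in electronic energy above the separated molecules at B3LYP/def2-SVP//B3LYP-D3(BJ)/def2-SVP in the gas phase. The next single point yields a barrier of 11.7 kcal/mol in electronic energy above the separated molecules at ωB97X-D/def2-TZVP//B3LYP-D3(BJ)/def2-SVP in the gas phase. The remaining single point comes out as a barrier of 12.4 kcal/mol in electronic energy above the separated molecules at ωB97M-V/def2-TZVP//B3LYP-D3(BJ)/def2-SVP in the gas phase.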